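Groups first, read off the drawing of `C=[C:5](N)/[C:2](=[CH:1]/C)[NH2:6]>>C=[C:5](N)[CH:1](C)[C-:2]=[NH2+:6]`. C2 carries an amino group, whose nitrogen is N6, and C5 carries a second amino group plus a terminal methylene. C1 carries one hydrogen and a methyl group. C1 and C2 are joined by a double bond, and C2-C5 links that double bond to the one between C5 and its methylene, so the reactant is an open-chain diene with an amino group on each of its two inner carbons. This step takes that diene to an open-chain isomer. By its class are meant the steps of two public data sets, computed anew, that share its pattern of bonds formed, broken and changed in order between the same elements.

Now the step itself. Four bonds change, all among C1, C2, C5 and N6. C5-C1 forms and C2-C5 breaks, so C5, with its amino group and methylene still on it, leaves C2 and ends up on C1. C2-C1 drops to a single bond. C2-N6 rises to a double bond. No hydrogen changes its atom, and the methyl group stays on C1. At the saddle point three of the four labelled atoms form a ring, and a bond that changes lies outside it: C1, C2 and C5 are the three, and C2-N6 is the bond outside. In the product C1 is a saturated carbon bearing its hydrogen, its methyl group, C2 and C5. C2 has two neighbours, C1 and N6, and bears a formal negative charge, while N6 keeps its two hydrogens and bears a formal positive charge.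

The geometries come from B3LYP-D3(BJ)/def2-SVP; the barriers, electronic energies in the gas phase, count from the minimum at the reactant end of the path. +0.1 kcal/mol: by so much this step's barrier moves from M06-2X/def2-TZVP, 69.7 kcal/mol, to ωB97M-V/def2-TZVP, 69.8 kcal/mol. In its class, 116 steps computed alike, the same change comes to -0.3 kcal/mol in the median and to between -1.1 kcal/mol and +0.6 kcal/mol in eight of ten: this step lies inside that span. Between M06-2X/def2-TZVP and ωB97M-V/def2-TZVP the class's median move is small, -0.3 kcal/mol: on a next step of this class computed alike it is the allowance that counts: 0.9 kcal/mol around the barrier at M06-2X/def2-TZVP with the median added, as in eight of ten or more of these steps. This step's own sum, 69.4 kcal/mol, misses its barrier at ωB97M-V/def2-TZVP by 0.4 kcal/mol: within the allowance; taken as it is, the barrier at M06-2X/def2-TZVP misses that at ωB97M-V/def2-TZVP by 0.1 kcal/mol; this step is itself among the 116 steps counted.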